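The reactant of `COC(=O)[C:4](/[CH:3]=[CH:6]\[CH:1]=[CH2:8])=[C:5]=O>>COC(=O)[C:4]1=[CH:3][CH:6]=[CH:1][CH2:8][C:5]1=O` carries a methyl ester group on C4, the carbon double-bonded to the ketene carbon C5, and the other end of its chain is the methylene carbon C8. The step drawn here, read from left to right, is a six-electron ring closure of a dienylketene to a cyclohexa-2,4-dienone. In the reactant, C5 bears a doubly bonded oxygen. C4 bears the ester group and is joined by a single bond to C3 of the carbon chain C3, C6, C1, C8. This chain has double bonds at C3-C6 and C1-C8, linked by the single bond C6-C1, and C3-C6 is drawn with C4 and C1 cis to each other. C3, C6 and C1 each carry one hydrogen, and C8 carries two. The one bond that forms is C5-C8, between the ketene carbon and the methylene end. C5-C4, C3-C6 and C1-C8 each drop to a single bond. C4-C3 and C6-C1 each rise to a double bond. The new ring in the product has six carbon atoms: C5 is now a ketone carbon bonded to C4 and C8, and C8 is a methylene group bonded to C1 and C5. Both barriers count from the reactant at its lowest located minimum, at B3LYP-D3(BJ)/def2-SVP, with geometries and harmonic frequencies of that level, as an ideal gas at 298.15 K and 1 atm; in this class one molecule passes through the saddle point. A Gibbs free energy of activation adds to the electronic barrier the changes in zero-point energy, thermal enthalpy and, times minus the temperature, entropy. This step's barrier is 11.0 kcal/mol in electronic energy and 12.7 kcal/mol in free energy: a correction of +1.7 kcal/mol. In the 122 steps counted for this class the median correction is +1.3 kcal/mol, four in five from +0.5 kcal/mol to +2.1 kcal/mol; this step's correction lies inside that range. A margin of 0.8 kcal/mol around the electronic barrier plus 1.3 kcal/mol took in at least four in five of these steps: keep it for a further step. Tried on this step: 11.0 kcal/mol and 1.3 kcal/mol add up to 12.3 kcal/mol; the calculation gives 12.7 kcal/mol: 0.4 kcal/mol off, inside the margin.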